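`C1CC1[C:9]#[N+:6][CH2-:3].Fc1cc(F)cc([C:7]#[N:8])c1`

A cyclopropyl ring sits on C9 and a benzene ring with two fluorine atoms sits on C7 in `C1CC1[C:9]#[N+:6][CH2-:3].Fc1cc(F)cc([C:7]#[N:8])c1>>Fc1cc(F)cc([C:7]2=[N:8][CH2:3][N:6]=[C:9]2C2CC2)c1`. C3 is a methylene end with a formal negative charge, bonded to N6, which carries a formal positive charge. C7 and N8 make up a cyano group. Partner A is `[CH2-:3][N+:6]#[C:9]C1CC1`, which bears C3, N6 and C9, and partner B is `[N:8]#[C:7]c1cc(F)cc(F)c1`, which bears C7 and N8. The step drawn here, read from left to right, is a 1,3-dipolar cycloaddition of a nitrile ylide to a cyano group.

Which bonds have to change? C9-C7 forms and C3-N8 forms in the same step. C7-N8, drawn as a triple bond in the cyano group, stands as a double bond in the product, and so does N6-C9, drawn as a triple bond in the nitrile ylide. The product as drawn holds a five-membered ring with two nitrogen atoms. The cyclopropyl ring and the benzene ring both stay on their carbons, which are now neighbours in that new ring.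

How long are the two new contacts at the saddle point? The optimised structure has C9-C7 at 2.24 Å and C3-N8 at 2.43 Å at the transition state. For comparison, the product end of the path has C9-C7 measuring 1.50 Å at the product end of the path and C3-N8 measuring 1.45 Å.

How far have these bonds come, and where between the complex and the product does this point lie? By bond order is meant the Wiberg bond order in the IAO basis, by charge the IAO charge, at B3LYP-D3(BJ)/def2-SVP. On average the two forming bonds stand at 23% of their change in bond order at the transition state. The same structure carries C7-N8 with a bond order of 2.57 and C3-N6 with a bond order of 1.54. The saddle point is early, and along the path the bonds change in one stage.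

Which partner hands electrons to the other? Between the frontier orbitals of the two molecules, the gap from the HOMO of partner B to the LUMO of partner A at B3LYP-D3(BJ)/def2-SVP, 7.5 eV, is larger than the gap from the HOMO of partner A to the LUMO of partner B at B3LYP-D3(BJ)/def2-SVP, 3.2 eV. As for the charge itself, partner A has given up 0.21 e of charge at the transition state, and partner B has taken up 0.21 e of charge at the transition state.

How high is the pass? Unless something else is named, an energy here is a free energy (low modes after Grimme, 1 atm) at PBE0-D3(BJ)/def2-SVP on geometries from B3LYP-D3(BJ)/def2-SVP in the gas phase and a barrier is counted from the complex of the two partners. For this step the calculation gives an 11.4 kcal/mol barrier in free energy (low modes after Grimme, 1 atm) above the complex of the two partners at PBE0-D3(BJ)/def2-SVP//B3LYP-D3(BJ)/def2-SVP in the gas phase.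

What does it cost to bend each partner into its shape at the saddle point, and what comes back from their contact? The electronic distortion energy of partner A at B3LYP-D3(BJ)/def2-SVP in the gas phase, 12.1 kcal/mol, is larger than that of partner B, 8.7 kcal/mol. The 12.1 kcal/mol of electronic energy to distort partner A, the 8.7 kcal/mol of electronic energy to distort partner B and the electronic interaction energy of -16.8 kcal/mol between them add up to the barrier of 4.0 kcal/mol in electronic energy above the separated molecules at B3LYP-D3(BJ)/def2-SVP in the gas phase.

Where does the step end, once the ring has closed? The calculation puts the end of the path at a reaction energy of -59.4 kcal/mol in free energy (low modes after Grimme, 1 atm) between the minima at the two ends of the path at PBE0-D3(BJ)/def2-SVP//B3LYP-D3(BJ)/def2-SVP in the gas phase. On the same geometries the more reliable ωB97M-V/def2-TZVP puts this step's reaction energy about 7 kcal/mol higher than PBE0-D3(BJ)/def2-SVP does, which would make it about -52 kcal/mol in free energy.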